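`O=C(C(F)(F)F)[C:1]#[N+:2][S-:3].CC/[CH:8]=[CH:6]/C=O`

The atom C1 of `O=C(C(F)(F)F)[C:1]#[N+:2][S-:3]` bears a carbonyl group, and that carbonyl carbon in turn bears a trifluoromethyl group. C1 is triply bonded to N2, which has a formal positive charge, and N2 is singly bonded to S3, which has a formal negative charge and ends the chain. In `CC/[CH:8]=[CH:6]/C=O`, C6 and C8 share a double bond: C6 bears an aldehyde group and C8 bears an ethyl group. Each of these two carbons carries one hydrogen.

Which atoms end up joined? The reaction as drawn is `O=C(C(F)(F)F)[C:1]#[N+:2][S-:3].CC/[CH:8]=[CH:6]/C=O>>CC[C@@H:8]1[S:3][N:2]=[C:1](C(=O)C(F)(F)F)[C@H:6]1C=O`. The two ends of the chain of C1, N2 and S3 meet the two ends of the double bond. C1 is joined to C6, the carbon with the aldehyde group, and S3 is joined to C8, the carbon with the ethyl group. Two bonds form, C1-C6 and S3-C8.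

What becomes of the multiple bonds? C1-N2 drops to a double bond, and C6-C8 drops to a single bond. The sulfur-nitrogen bond is single on both sides of the arrow. N2 and S3 carry no formal charge in the product.

What does the product look like? The structure `CC[C@@H:8]1[S:3][N:2]=[C:1](C(=O)C(F)(F)F)[C@H:6]1C=O` has a five-membered ring, made of sulfur, nitrogen and three carbons. Around it run S3, N2, C1, C6 and C8, with C8 bonded back to S3.

Which groups stay as they are? As drawn, neither carbonyl group changes. C1 keeps the carbonyl group with its trifluoromethyl group, C6 keeps the aldehyde group and C8 keeps the ethyl group. C6 and C8 are stereocentres in the product, each with one hydrogen, and the drawing gives a defined configuration at both.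

How high is the barrier to these changes? No structure was relaxed in a solvent: each number there rests on single points at the gas-phase geometries and is set against the gas phase; energies are electronic, at B3LYP-D3(BJ)/def2-SVP, the barrier counted from the complex of the two partners; 0.5 kcal/mol or less counts as about the same. The calculation finds a barrier of 10.3 kcal/mol in the gas phase.

For acetonitrile, the conductor-like model lowers the barrier by 1.3 kcal/mol; SMD lowers it by 0.7 kcal/mol. For toluene, the conductor-like model lowers the barrier by 0.7 kcal/mol; SMD leaves it unchanged to the tenth of a kcal/mol: the second counts as about the same as in the gas phase. Acetonitrile leaves the barrier 0.6 kcal/mol below where toluene leaves it, both in the conductor-like model.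

The charges are IAO charges. The labelled atoms are, as drawn, C1, N2 and S3 of the chain and C6 and C8 of the double bond; at them C1-C6 and S3-C8 form, C1-N2 drops to a double bond and C6-C8 drops to a single bond. The labelled atoms bear 0.20 e more charge, whatever its sign, at the transition state than at the reactant end of the path. Take 100 steps computed alike whose labelled atoms bear over 0.10 e more charge, signs aside, at the transition state: acetonitrile in the conductor-like model lowers the barrier in 62 of them, leaves it about the same in 21 and raises it in 17; this step is among the 62 with the lower barrier; in SMD acetonitrile lowers this step's barrier.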